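`O=[C:7]=[CH:2]Cl.Fc1ccc([CH:3]=[O:8])cc1>>O=[C:7]1[C@@H:2](Cl)[C@H:3](c2ccc(F)cc2)[O:8]1`

`O=[C:7]=[CH:2]Cl.c1csc([CH:3]=[O:8])c1>>O=[C:7]1[C@@H:2](Cl)[C@H:3](c2cccs2)[O:8]1`

One class holds both reactions shown: taken from left to right as drawn, either one is a [2+2] cycloaddition of a ketene with a carbonyl compound to a beta-lactone.

One group separates the two drawings: the 4-fluorophenyl member has a 4-fluorophenyl ring on C3, and the 2-thienyl member has a 2-thienyl ring there. The left-hand side of each reaction holds two molecules. The first, common to both members, is chloroketene: C7 carries a double bond to its oxygen and another to C2, and C2 bears the chlorine and a hydrogen. The second is an aldehyde, with C3 doubly bonded to O8 and bearing a hydrogen and the changed group. The right-hand side holds one molecule, a beta-lactone with a four-membered ring. Its ring runs through C2, C3, O8 and C7. C2-C3 and C7-O8 are the two new bonds. C2-C7 drops to a single bond, and C3-O8 drops to a single bond. On each side the changed group stands directly on C3, an atom whose bonds change. The fluorine lies opposite the ring carbon attached to C3, and the sulfur is bonded directly to the ring carbon attached to C3.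

Structures are not part of the comparison: reactants and products are those optimised at B3LYP-D3(BJ)/def2-SVP for both levels; only the level changes; the reaction energies stay electronic and in the gas phase; lower means more negative or less positive, and a lower member is named only where the two differ by more than 1.0 kcal/mol; either member's reaction energy is a difference between the separate, relaxed molecules of the two sides: right-hand side less left-hand side.

Taken at B3LYP-D3(BJ)/def2-SVP, the reaction energy is -32.3 kcal/mol in the 4-fluorophenyl member's case and -31.4 kcal/mol in the 2-thienyl member's; the two differ by 0.9 kcal/mol: too close to call.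

At B3LYP-D3(BJ)/def2-TZVP the reaction energy of the 4-fluorophenyl member is -27.0 kcal/mol and that of the 2-thienyl member -25.9 kcal/mol; the 4-fluorophenyl member's reaction energy is the lower of the two, by 1.1 kcal/mol.

The difference, the 2-thienyl member's reaction energy less the 4-fluorophenyl member's, is what a formal exchange would cost or give: the 2-thienyl member's reaction forwards together with the 4-fluorophenyl member's backwards.

From B3LYP-D3(BJ)/def2-SVP to B3LYP-D3(BJ)/def2-TZVP, +5.3 kcal/mol is the shift of the 4-fluorophenyl member's reaction energy and +5.5 kcal/mol that of the 2-thienyl member's; that takes the difference from +0.9 kcal/mol to +1.1 kcal/mol: a change of 0.2 kcal/mol.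

The count for this class covers 461 pairs built from 357 reactions: one reaction energy shifts by 6.2 kcal/mol and a pair's difference by 0.4 kcal/mol (median sizes); in eight pairs out of ten the difference changes by 1.1 kcal/mol at most; for the 393 pairs that can be ranked at B3LYP-D3(BJ)/def2-SVP, the ranking at B3LYP-D3(BJ)/def2-TZVP is the same in 382, reversed in none and too close to call in 11; the pairs counted for the class include this pair.

If a further pair from the class is to be judged, the difference at B3LYP-D3(BJ)/def2-TZVP can be put equal to the one at B3LYP-D3(BJ)/def2-SVP, a rule that is off by 1.1 kcal/mol or less eight times out of ten; the lower member stays the lower in 382 of 393 pairs that can be ranked; for a single reaction energy the median shift is 6.2 kcal/mol: at least twice a difference's 0.4 kcal/mol; the accuracy of either level is not what these counts test.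

For this pair the rule is off by 0.2 kcal/mol, a miss within the 1.1 kcal/mol that covers eight pairs in ten; the call is too close at B3LYP-D3(BJ)/def2-SVP; at B3LYP-D3(BJ)/def2-TZVP the lower reaction energy belongs to the 4-fluorophenyl member.

How often such an estimate holds was counted on some computed cases of the class; for further cases it may hold less often.

B3LYP-D3(BJ)/def2-TZVP puts the reaction energies too high: on the same geometries ωB97M-V/def2-TZVP gives -34.1 kcal/mol for the 4-fluorophenyl member and -33.3 kcal/mol for the 2-thienyl member.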